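We begin with the ring of atoms in which the bonds change, and we put the step on the board: `C=C/[CH:8]=[N+:1](/C)[O-:2].COC(=O)C[C:9]#[CH:7]>>C=C[C@H:8]1[N:1](C)[O:2][CH:7]=[C:9]1CC(=O)OC`. On the left stands the nitrone: C8 is doubly bonded to N1, N1 bears the formal plus charge and a methyl group, O2 bears the formal minus charge, and C8 carries the vinyl group. On the right stands the alkyne: C9 and C7 are triply bonded, C7 carries a hydrogen, and C9 carries the methylene group that leads to the ester group. Reading across the arrow, C8-C9 forms and O2-C7 forms. C8-N1 drops to a single bond, and C9-C7 is drawn triple on the left and double on the right.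

The step drawn here, read from left to right, is a 1,3-dipolar cycloaddition of a nitrone to an alkyne.

At the saddle point, C8, N1, O2, C7 and C9 make up a ring of five atoms. That saddle point and the minima on both sides are optimised at B3LYP-D3(BJ)/def2-SVP, and each of the other levels we take up is a single point on those geometries. How high is the barrier at the level of the geometry? How much energy does the whole step release? And how far do these two numbers differ when the structures stay as they are and only the level changes?

The level is B3LYP-D3(BJ)/def2-SVP in the gas phase and the energies are given in electronic energy, unless something else is named; a barrier is counted from the separated molecules. Here the calculation gives a 7.4 kcal/mol barrier in electronic energy above the separated molecules at B3LYP-D3(BJ)/def2-SVP in the gas phase. For the whole step we write down a -45.1 kcal/mol reaction energy in electronic energy between the separate, relaxed molecules of the two sides at B3LYP-D3(BJ)/def2-SVP in the gas phase.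

What happens if we change the basis set and keep the name of the method? Next on the board comes a 13.2 kcal/mol barrier in electronic energy above the separated molecules at B3LYP-D3(BJ)/def2-TZVP//B3LYP-D3(BJ)/def2-SVP in the gas phase, and beside it a -37.7 kcal/mol reaction energy in electronic energy between the separate, relaxed molecules of the two sides at B3LYP-D3(BJ)/def2-TZVP//B3LYP-D3(BJ)/def2-SVP in the gas phase. Going from B3LYP-D3(BJ)/def2-SVP to B3LYP-D3(BJ)/def2-TZVP//B3LYP-D3(BJ)/def2-SVP, in electronic energy in the gas phase, raises the barrier, counted from the separated molecules, by 5.8 kcal/mol.

Now we take a second method and its two basis sets in turn. We start from an 8.0 kcal/mol barrier in electronic energy above the separated molecules at M06-2X/6-31G(d)//B3LYP-D3(BJ)/def2-SVP in the gas phase, together with a -52.0 kcal/mol reaction energy in electronic energy between the separate, relaxed molecules of the two sides at M06-2X/6-31G(d)//B3LYP-D3(BJ)/def2-SVP in the gas phase. Going from B3LYP-D3(BJ)/def2-SVP to M06-2X/6-31G(d)//B3LYP-D3(BJ)/def2-SVP, in electronic energy in the gas phase, moves the barrier, counted from the separated molecules, by 0.6 kcal/mol, which counts as about the same.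

The other basis set of that method brings an 11.5 kcal/mol barrier in electronic energy above the separated molecules at M06-2X/6-311+G(d,p)//B3LYP-D3(BJ)/def2-SVP in the gas phase, with a -45.7 kcal/mol reaction energy in electronic energy between the separate, relaxed molecules of the two sides at M06-2X/6-311+G(d,p)//B3LYP-D3(BJ)/def2-SVP in the gas phase for the whole step. Going from B3LYP-D3(BJ)/def2-SVP to M06-2X/6-311+G(d,p)//B3LYP-D3(BJ)/def2-SVP, in electronic energy in the gas phase, raises the barrier, counted from the separated molecules, by 4.1 kcal/mol.

One method remains on our list. Its entry is a 15.1 kcal/mol barrier in electronic energy above the separated molecules at ωB97X-D/def2-TZVP//B3LYP-D3(BJ)/def2-SVP in the gas phase, and for the whole step we note a -44.7 kcal/mol reaction energy in electronic energy between the separate, relaxed molecules of the two sides at ωB97X-D/def2-TZVP//B3LYP-D3(BJ)/def2-SVP in the gas phase. Going from B3LYP-D3(BJ)/def2-SVP to ωB97X-D/def2-TZVP//B3LYP-D3(BJ)/def2-SVP, in electronic energy in the gas phase, raises the barrier, counted from the separated molecules, by 7.7 kcal/mol.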